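`CC(=O)Oc1ccc(/[C:3](=[N:2]\C)[N:5]=[N+:1]=[N-:6])cc1`

Question: in the step drawn below, which bonds are new on the product side, which bonds change their drawn order, and what stands at the reacting atoms on each side?

C3 carries a phenyl ring, and that ring bears an acetoxy group para to C3. N2 carries a methyl group. N5, also bonded to C3, opens a linear chain of three nitrogens, N5, N1 and N6, which is an azide group.

The step as drawn is `CC(=O)Oc1ccc(/[C:3](=[N:2]\C)[N:5]=[N+:1]=[N-:6])cc1>>CC(=O)Oc1ccc(-[c:3]2[n:2](C)[n:6][n:1][n:5]2)cc1`.

The step drawn here, read from left to right, is an azide-tetrazole ring closure.

The reactant `C/[N:2]=[C:3](/[N:5]=[N+:1]=[N-:6])c1ccc(OC(C)=O)cc1` is a single open-chain molecule in which N2-C3 is a carbon-nitrogen double bond and C3-N5 is drawn as a single bond. Its azide group has a positive formal charge on N1 and a negative formal charge on N6. The product `CC(=O)Oc1ccc(-c2nnnn2C)cc1` is also a single molecule, and it has no formal charges. It contains a tetrazole ring with five members, one carbon and four nitrogens.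

The two sides are isomers, with no atom entering or leaving. One bond forms: N2-N6 closes the ring, joining the nitrogen that bears the methyl group to the terminal nitrogen of the azide group. The three azide nitrogens supply three of the ring atoms, and C3 and N2 supply the other two. In a Kekulé drawing of the ring, N2-C3 and N5-N1 drop to single bonds and C3-N5 rises to a double bond. The phenyl ring is attached directly to the ring carbon C3 on the product side.

Everything here is at B3LYP-D3(BJ)/def2-SVP in the gas phase, the geometries and harmonic frequencies too; the class is one in which one molecule becomes another; for both reaction energies the reactant side's energy is taken off the product side's: a difference between the reactant and the product, each at its lowest located minimum; free energies are for ideal gases at 298.15 K, each species at 1 atm.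

The electronic reaction energy of this step, -18.2 kcal/mol, becomes -15.5 kcal/mol in free energy: the correction amounts to +2.7 kcal/mol.

The number of molecules stays the same, so translation and nearly all rotation carry over: the entropy term alone comes to +1.7 kcal/mol; beside the entropy term stands +1.0 kcal/mol of zero-point energy and thermal enthalpy.

Across all classes, over 14,077 computed steps in which one molecule becomes another (none larger than 26 non-hydrogen atoms), the corrections have their median at 0.0 kcal/mol; -1.7 kcal/mol to +2.8 kcal/mol holds four in five; for any such step of a class not counted here the electronic reaction energy stands as the estimate; margin 2.8 kcal/mol.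

For the 401 steps counted in this class alone the correction has a median of +2.2 kcal/mol and spans +1.9 kcal/mol to +2.7 kcal/mol in four cases of five; this step lies at the upper end of that range.

The class's rule gives a further step's reaction energy in free energy as its electronic reaction energy plus 2.2 kcal/mol, give or take 0.5 kcal/mol, as far as that range reaches from the median; such a margin covers the correction alone and says nothing of how accurate either reaction energy is.

Here the rule by the count of molecules leaves -18.2 kcal/mol as it stands, and the calculation gives -15.5 kcal/mol: a gap of 2.7 kcal/mol, inside that rule's margin of 2.8 kcal/mol.

By the class's median, -18.2 kcal/mol plus 2.2 kcal/mol, the estimate for this step is -16.0 kcal/mol: a gap of 0.5 kcal/mol to the computed -15.5 kcal/mol, inside the class's margin of 0.5 kcal/mol; here the class's rule comes nearer.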